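Let us start from the board, with the reaction as drawn: `C[c:4]1[cH:9][cH:5]c(=O)o[cH:7]1.CC(C)(C)[C:1]#[CH:2]>>CC(C)(C)[C:1]1=[CH:2][C@H:7]2OC(=O)[C@@H:5]1[CH:9]=[C:4]2C`. On the ring side, C5 stands next to the carbonyl carbon and C7 stands next to the ring oxygen. Each of these two atoms carries one hydrogen. Between them run C9, which also carries a hydrogen, and C4, which bears the methyl group. On the other side, the tert-butyl group sits on C1, while C2 is the terminal carbon with its hydrogen.

As drawn, from left to right, this step is a Diels-Alder reaction of a 2-pyrone with an alkyne.

Now we read the bonds off the drawing. Two bonds form: C5-C1 joins the carbon beside the carbonyl group to the carbon with the tert-butyl group, and C7-C2 joins the carbon beside the ring oxygen to the terminal carbon. C1-C2 is a triple bond on the left and a double bond on the right. C9-C4 is a double bond in the product, and it carries the methyl group at C4.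

The calculation locates the saddle point and the minima on both sides at B3LYP-D3(BJ)/def2-SVP, which is the geometry's own level. Every other level here is a single point on those geometries. Two questions are open. How high is the barrier at each level? And how far does each single point stand from the geometry's own level?

Let us fix how we count: barriers are counted from the separated molecules; unless something else is named they are given in electronic energy, in the gas phase, at B3LYP-D3(BJ)/def2-SVP. For this saddle point the calculation gives a barrier of 18.5 kcal/mol in electronic energy above the separated molecules at B3LYP-D3(BJ)/def2-SVP in the gas phase. The next single point yields a barrier of 17.4 kcal/mol in electronic energy above the separated molecules at B3LYP-D3(BJ)/6-31G(d)//B3LYP-D3(BJ)/def2-SVP in the gas phase. The remaining single point brings us to a barrier of 25.3 kcal/mol in electronic energy above the separated molecules at ωB97X-D/def2-TZVP//B3LYP-D3(BJ)/def2-SVP in the gas phase.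

Now we turn to the two ends of the path. Computed for the step as drawn, we have a reaction energy of -39.4 kcal/mol in electronic energy between the separate, relaxed molecules of the two sides at B3LYP-D3(BJ)/def2-SVP in the gas phase. Next comes a reaction energy of -39.9 kcal/mol in electronic energy between the separate, relaxed molecules of the two sides at B3LYP-D3(BJ)/6-31G(d)//B3LYP-D3(BJ)/def2-SVP in the gas phase. Then comes a reaction energy of -39.3 kcal/mol in electronic energy between the separate, relaxed molecules of the two sides at ωB97X-D/def2-TZVP//B3LYP-D3(BJ)/def2-SVP in the gas phase.

Back to the barrier, and to the second question, taking the levels in the same order. In electronic energy in the gas phase, the change from B3LYP-D3(BJ)/def2-SVP to B3LYP-D3(BJ)/6-31G(d)//B3LYP-D3(BJ)/def2-SVP lowers the barrier, counted from the separated molecules, by 1.1 kcal/mol. In electronic energy in the gas phase, the change from B3LYP-D3(BJ)/def2-SVP to ωB97X-D/def2-TZVP//B3LYP-D3(BJ)/def2-SVP raises the barrier, counted from the separated molecules, by 6.8 kcal/mol.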